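`O=C1CC[N+:4](=[CH2:7])[N-:6]1.C/[CH:2]=[CH:3]/C`

How much does the barrier of this step change if I keep the structures and change only the level of theory?

The bonds to make are C7-C2 and N6-C3, and you can read them off the reaction as drawn, `O=C1CC[N+:4](=[CH2:7])[N-:6]1.C/[CH:2]=[CH:3]/C>>C[C@H:2]1[CH2:7][N:4]2CCC(=O)[N:6]2[C@@H:3]1C`. Two bonds form, and what gives way is one bond of each double bond: C7-N4 drops to a single bond, and C2-C3 drops to a single bond as well. Look at the left side. C7 is a methylene end attached to N4, which carries the positive charge, and N6, bonded to the carbonyl carbon, carries the negative charge. Both nitrogens belong to a five-membered ring. In the alkene, C2 and C3 each carry a methyl group. On the right, the formal charges are gone and a new five-membered ring stands, made of C7, C2, C3, N6 and N4. The two rings share N4 and N6.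

As drawn, from left to right, this step is a 1,3-dipolar cycloaddition of an azomethine imine to an alkene.

Now to your question. The saddle point and the minima on both sides were optimised at B3LYP-D3(BJ)/def2-SVP, and every other level here is a single point on those geometries. That leaves two things to ask. What does going to each other level do to the barrier? And what value stands at each level? The level is B3LYP-D3(BJ)/def2-SVP in the gas phase, the energies are given in electronic energy and a barrier is counted from the separated molecules, unless something else is named.

Begin with the one term that can be switched off while the basis set stays. At B3LYP-D3(BJ)/def2-SVP, in electronic energy, the D3(BJ) dispersion term lowers the barrier, counted from the separated molecules, by 9.5 kcal/mol.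

Now keep that term and exchange the basis set. From B3LYP-D3(BJ)/def2-SVP to B3LYP-D3(BJ)/6-31G(d)//B3LYP-D3(BJ)/def2-SVP the barrier, counted from the separated molecules, moves by 0.4 kcal/mol: the two values count as about the same; both barriers are in electronic energy in the gas phase. A second exchange of basis set comes next. From B3LYP-D3(BJ)/def2-SVP to B3LYP-D3(BJ)/def2-TZVP//B3LYP-D3(BJ)/def2-SVP the barrier, counted from the separated molecules, rises by 4.9 kcal/mol; both barriers are in electronic energy in the gas phase.

Last come two exchanges that bring a new functional and a new basis set at once. From B3LYP-D3(BJ)/def2-SVP to M06-2X/6-311+G(d,p)//B3LYP-D3(BJ)/def2-SVP the barrier, counted from the separated molecules, rises by 3.3 kcal/mol; both barriers are in electronic energy in the gas phase. From B3LYP-D3(BJ)/def2-SVP to ωB97X-D/def2-TZVP//B3LYP-D3(BJ)/def2-SVP the barrier, counted from the separated molecules, rises by 6.6 kcal/mol; both barriers are in electronic energy in the gas phase.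

Those are differences. What are the barriers themselves? One set of structures, the saddle point and the minima on both sides as optimised at B3LYP-D3(BJ)/def2-SVP, gives a barrier in electronic energy above the separated molecules in the gas phase of 6.9 kcal/mol at B3LYP-D3(BJ)/def2-SVP, 16.4 kcal/mol at B3LYP/def2-SVP, 6.5 kcal/mol at B3LYP-D3(BJ)/6-31G(d), 11.8 kcal/mol at B3LYP-D3(BJ)/def2-TZVP, 10.2 kcal/mol at M06-2X/6-311+G(d,p) and 13.5 kcal/mol at ωB97X-D/def2-TZVP.

The same geometries also serve the two ends of the step. What separates the relaxed molecules on the left from the product on the right? At the geometry's own level, the step has a -43.8 kcal/mol reaction energy in electronic energy between the separate, relaxed molecules of the two sides at B3LYP-D3(BJ)/def2-SVP in the gas phase. Removing the dispersion term gives a -35.9 kcal/mol reaction energy in electronic energy between the separate, relaxed molecules of the two sides at B3LYP/def2-SVP//B3LYP-D3(BJ)/def2-SVP in the gas phase. The two exchanges of basis set come next, with a -42.9 kcal/mol reaction energy in electronic energy between the separate, relaxed molecules of the two sides at B3LYP-D3(BJ)/6-31G(d)//B3LYP-D3(BJ)/def2-SVP in the gas phase and then a -35.2 kcal/mol reaction energy in electronic energy between the separate, relaxed molecules of the two sides at B3LYP-D3(BJ)/def2-TZVP//B3LYP-D3(BJ)/def2-SVP in the gas phase. The remaining two levels give a -46.1 kcal/mol reaction energy in electronic energy between the separate, relaxed molecules of the two sides at M06-2X/6-311+G(d,p)//B3LYP-D3(BJ)/def2-SVP in the gas phase and a -44.7 kcal/mol reaction energy in electronic energy between the separate, relaxed molecules of the two sides at ωB97X-D/def2-TZVP//B3LYP-D3(BJ)/def2-SVP in the gas phase.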